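A: The bonds to make and break stand labelled in `CCO[C@@H:5](C)[C:6](=O)[CH:9]=[N+:1]=[N-:7]>>CCO[C@@H:5](C)[CH:9]=[C:6]=O.[N:1]#[N:7]`: C5-C9 forms, C5-C6 breaks and C9-N1 breaks.
B: What does each of those carbons hold at the start?
A: C6 is the carbonyl carbon, joined to its oxygen, to C5 and to C9. C9 carries one hydrogen and is doubly bonded to N1, which bears the positive formal charge. N1 is doubly bonded to N7, which bears the negative one.
B: And C5?
A: C5 is a stereocentre with four different partners: the ethoxy oxygen, a methyl group, a hydrogen and C6.
B: So C5 has to change one carbon partner. Where does it end up?
A: On C9. The ketene `CCO[C@@H:5](C)[CH:9]=[C:6]=O` is drawn with C9 in the place that C6 held at the stereocentre.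
B: What remains on C6?
A: Its oxygen and C9. C6-C9 rises to a double bond, and C6 ends with two neighbours.
B: And the two nitrogens?
A: C9-N1 breaks, N1 and N7 leave as `[N:1]#[N:7]`, and N1-N7 rises to a triple bond. The formal charges of the diazo unit are gone: both products are drawn with neutral atoms throughout.
B: Does C9 keep its hydrogen?
A: Yes. C9 exchanges N1 for C5 as a partner and holds its hydrogen from end to end.
B: One saddle point lies between the diazo ketone and the two products. How high does it stand?
A: No structure was relaxed in a solvent: each number there rests on single points at the gas-phase geometries and is set against the gas phase; energies are electronic, at B3LYP-D3(BJ)/def2-SVP, the barrier counted from the minimum at the reactant end of the path; 0.5 kcal/mol or less counts as about the same.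
B: The calculation finds a barrier of 43.4 kcal/mol in the gas phase for this step.
A: In the conductor-like model acetonitrile leaves the barrier unchanged to the tenth of a kcal/mol and toluene leaves it unchanged to the tenth of a kcal/mol: both count as about the same as in the gas phase.
B: In SMD acetonitrile raises the barrier by 0.3 kcal/mol and toluene raises it by 0.8 kcal/mol: the first counts as about the same as in the gas phase.
A: For toluene SMD leaves the barrier 0.8 kcal/mol above the conductor-like model's, the larger of the two gaps between the models.
B: Charges are IAO charges.
A: The labelled atoms as drawn are C5, the stereocentre with the ethoxy group, C6, the carbonyl carbon, C9, the diazo carbon, and N1 and N7, the two nitrogens; at them C5-C9 forms, C5-C6 breaks, C9-N1 breaks, C6-C9 rises to a double bond and N1-N7 rises to a triple bond.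
B: At the transition state the labelled atoms bear 0.30 e less charge, signs aside, than at the reactant end of the path. In every 100 steps computed alike whose labelled atoms bear over 0.10 e less charge, signs aside, at the transition state, acetonitrile in the conductor-like model lowers the barrier in 31, raises it in 32 and leaves it about the same in 37: this step belongs to the 37 with about the same barrier; in SMD acetonitrile leaves this step's barrier about the same. On the same geometries the more reliable ωB97M-V/def2-TZVP gives this step a gas-phase barrier of 36.3 kcal/mol.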